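In `C=C/[CH:6]=[N+:1](/C)[CH2-:4].C[C:7]#[C:8]C(F)(F)F>>C=C[C@@H:6]1[N:1](C)[CH2:4][C:8](C(F)(F)F)=[C:7]1C` the bonds to be made are C6-C7 and C4-C8: C6-C7 forms between one end of the first molecule and one alkyne carbon of the second, C4-C8 forms between the other end and the other alkyne carbon, and no bond is drawn as broken. The first molecule is an open chain. Its C6 carries one hydrogen and a vinyl group and is doubly bonded to N1; N1 bears a methyl group and the formal positive charge; C4, the other neighbour of N1, is a methylene end with the formal negative charge. The second molecule is an alkyne, with C7 and C8 joined by the triple bond; C7 carries a methyl group and C8 a trifluoromethyl group. The product contains one new five-membered ring. In that product C7-C8 drops to a double bond, C6 is singly bonded to N1 and is a stereocentre, and neither N1 nor C4 bears a formal charge.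

The numbers of 33 reactions of our own computing, each, as drawn, a 1,3-dipolar cycloaddition of an azomethine ylide to an alkyne, stand together on a card (a summary in numbers, counted over reactions of one class) of this reaction's class; they all pair an azomethine ylide with ethyne or a disubstituted alkyne; where a reaction has more than one path, the card counts the one that takes the dipole in the form with the group on its substituted carbon end trans to its N-methyl group. A barrier counts from the separated molecules; all energies are electronic, at ωB97M-V/def2-TZVP//B3LYP-D3(BJ)/def2-SVP in the gas phase. On the card the middle eight tenths of the barriers run from -4.0 kcal/mol to 3.3 kcal/mol, around a median of 1.2 kcal/mol. For a member left out, the estimate by the others' median lies 2.0 kcal/mol from its calculated barrier on the mean; it comes within two kcal/mol for 58% of the members. For this reaction the estimate, the median of the other members, is 1.2 kcal/mol. Computed, this reaction's barrier comes to -4.1 kcal/mol. Counted from the separated molecules this barrier is negative: the two first bind to a complex, and the saddle point still lies below where they started. Against the card's middle eight tenths this barrier lies at the span's lower edge, within 0.1 kcal/mol of that end. The estimate is 5.3 kcal/mol too high; this miss is larger than the card's mean error, 2.0 kcal/mol. Of the two forming bonds the card counts, in each reaction, the shorter and the longer; at the saddle point, for the shorter forming bond (C4-C8 here) the card's middle eight tenths run from 2.28 Å to 2.46 Å, the card's estimate is 2.37 Å, the calculated length 2.37 Å; for the longer forming bond (C6-C7 here) the card's middle eight tenths run from 2.49 Å to 2.73 Å, the card's estimate is 2.56 Å, the calculated length 2.73 Å.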